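Exam question: what happens in the step `C[C:4](=O)[O:7]/[CH:3]=[CH:5]\[C:9](c1ccco1)=[O:6]>>C[C:4](=O)[O:6]/[C:9](c1ccco1)=[CH:5]\[CH:3]=[O:7]`, and how high is its barrier?

C3 carries one hydrogen and an acetoxy group, bonded through O7. Its neighbour C5 carries one hydrogen and the carbonyl carbon C9. C9 holds the ketone oxygen O6 and a furan ring, bonded through the ring carbon next to the ring oxygen. The acetyl carbon C4 is bonded to O7, to its own carbonyl oxygen and to a methyl group. The double bond between C3 and C5 is cis as drawn: O7 and C9 stand on the same side of it. Read along the chain O7, C3, C5, C9, O6, the structure has an oxygen at each end, and the acetyl group sits on O7.

Now compare the two sides. In `C[C:4](=O)[O:6]/[C:9](=[CH:5]\[CH:3]=[O:7])c1ccco1` the acetyl carbon C4 sits on O6, and O7 is the oxygen of an aldehyde group on C3. The acetyl group has changed oxygens, so reactant and product are isomers. One bond forms and one breaks: O6-C4 forms and O7-C4 breaks. Along the chain the bond orders alternate the other way: C9-C5 rises to a double bond, C5-C3 drops to a single bond, C3-O7 rises to a double bond, and O6-C9 drops to a single bond. The ketone of the reactant has become an aldehyde, and its former carbonyl carbon C9 now bears the acetoxy group and the furan ring. The furan ring and the methyl group keep all their bonds as drawn. The step has one saddle point, and its height is what the question asks for.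

Energies are electronic, at B3LYP-D3(BJ)/def2-SVP; the barrier is counted from the minimum at the reactant end of the path; each number in a solvent rests on single points at the gas-phase geometries and is set against the gas phase; 0.5 kcal/mol or less counts as about the same. In the calculation, the passage of the acetyl group from O7 to O6 has a barrier of 12.4 kcal/mol in the gas phase. With the conductor-like model, acetonitrile raises the barrier by 0.5 kcal/mol; toluene raises it by 0.2 kcal/mol: both count as about the same as in the gas phase. With SMD, acetonitrile leaves the barrier unchanged to the tenth of a kcal/mol; toluene lowers it by 0.1 kcal/mol: both count as about the same as in the gas phase. The conductor-like model and SMD lie within 0.5 kcal/mol of each other in the barrier, for each solvent. By charge is meant the IAO charge. The labelled atoms are the acetyl carbon C4, the two oxygens O6 and O7, and the chain carbons C3, C5 and C9; at them O6-C4 forms, O7-C4 breaks, C9-C5 rises to a double bond, C3-O7 rises to a double bond, O6-C9 drops to a single bond and C5-C3 drops to a single bond. The labelled atoms bear 0.13 e more charge, whatever its sign, at the transition state than at the reactant end of the path. In every 100 steps computed alike whose labelled atoms bear over 0.10 e more charge, signs aside, at the transition state, acetonitrile in the conductor-like model lowers the barrier in 64, raises it in 16 and leaves it about the same in 20: this step belongs to the 20 with about the same barrier; in SMD acetonitrile leaves this step's barrier about the same.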